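`CO/[C:3](=[N:7]\C)[N-:1][N+:8]#[C:4]c1cccc(F)c1`

In this step, which bonds are new, which bonds change their drawn order, and how does the step stand in its class?

A methoxy group sits on C3, a methyl group on N7 and a meta-fluorophenyl group on C4 in the reaction `CO/[C:3](=[N:7]\C)[N-:1][N+:8]#[C:4]c1cccc(F)c1>>CO[c:3]1[n:7](C)[c:4](-c2cccc(F)c2)[n:8][n:1]1`. The step drawn here, read from left to right, is a ring closure of an N-imidoyl nitrile imine to a 4H-1,2,4-triazole.

The reactant `C/[N:7]=[C:3](/[N-:1][N+:8]#[C:4]c1cccc(F)c1)OC` is an open chain with a formal negative charge on N1 and a formal positive charge on N8. N1, N8 and C4 form the nitrile imine unit, with a triple bond between N8 and C4. C3 and N7 form the imidoyl unit, joined by a double bond, and a single bond links C3 to N1. The product `CO[c:3]1[n:1][n:8][c:4](-c2cccc(F)c2)[n:7]1C` is a five-membered ring of three nitrogen atoms and two carbon atoms, an isomer of the reactant with no formal charges. One bond forms, C4-N7, and it closes the ring by joining the end carbon of the nitrile imine unit to the nitrogen of the imidoyl unit. No bond breaks. With alternating bonds written into the ring, N1-C3 rises to a double bond, C3-N7 drops to a single bond and C4-N8 drops to a double bond. In the product N7 has three single bonds, to C3, to C4 and to its methyl carbon.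

The two levels differ in how the energy is computed, not in the structures: the geometries are those of B3LYP-D3(BJ)/def2-SVP; a reaction energy is the difference between the reactant and the product, each at its lowest located minimum; electronic energies in the gas phase are used throughout. From B3LYP/def2-SVP to B3LYP-D3(BJ)/def2-SVP this step's reaction energy goes from -48.6 kcal/mol to -51.3 kcal/mol; that is a shift of -2.7 kcal/mol. Over 65 counted steps of this class, the median shift is -2.8 kcal/mol, with eight of ten between -3.2 kcal/mol and -1.8 kcal/mol; this step is among those counted and lies inside that span. On a further step of the class, take 2.8 kcal/mol off the value at B3LYP/def2-SVP, and the result estimates that step's reaction energy at B3LYP-D3(BJ)/def2-SVP; 1.0 kcal/mol is the margin, that span's farthest reach from its median; the margin tells how well the one level can stand in for the other in this class, not how accurate either is. Worked on this step, -48.6 kcal/mol less 2.8 kcal/mol makes -51.4 kcal/mol, against -51.3 kcal/mol at B3LYP-D3(BJ)/def2-SVP; the two values lie 0.1 kcal/mol apart, inside the margin; without the median shift the two values lie 2.7 kcal/mol apart. On the same geometries the more reliable ωB97M-V/def2-TZVP gives this step a reaction energy of -59.0 kcal/mol.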